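`C[C:1](C)=[S+:7][O-:6].c1cncc(C[C:2]#[CH:9])c1`

The ring in which the bonds change has five atoms, C1, S7, O6, C9 and C2, and two molecules supply them: `C[C:1](C)=[S+:7][O-:6].c1cncc(C[C:2]#[CH:9])c1>>C[C:1]1(C)[S:7][O:6][CH:9]=[C:2]1Cc1cccnc1`. The first reactant is the sulfur oxide of thioacetone: C1 carries two methyl groups and is double-bonded to S7, and S7, with a formal positive charge, carries O6, with a formal negative charge. The second reactant is a terminal alkyne linked to a pyridine ring: C9 is the end carbon and carries one hydrogen, while C2 carries a methylene group, whose other bond goes to the ring carbon meta to the pyridine nitrogen. Two bonds form. C1-C2 forms between the carbon of the sulfur oxide and the substituted alkyne carbon, and O6-C9 forms between the oxygen and the end carbon of the alkyne. In the same step C1-S7 drops to a single bond and C2-C9 goes from a triple to a double bond. In the neutral product, the new ring contains sulfur bonded to oxygen, and C1 bears four single bonds. This reaction's class has a card (the numbers of one class's reactions, counted together), which rests on 36 reactions of our own computing; each is, as drawn, a 1,3-dipolar cycloaddition of a sulfine (a thiocarbonyl oxide) to an alkyne; they all pair a thiocarbonyl S-oxide with a terminal alkyne; for each the path counted is the one that bonds the substituted carbon of the alkyne to the carbon end of the dipole. The level is ωB97M-V/def2-TZVP//B3LYP-D3(BJ)/def2-SVP in the gas phase, the energies are electronic, and a barrier counts from the separated molecules. The card's barriers have a median of 22.4 kcal/mol; eight of ten lie between 17.3 kcal/mol and 25.4 kcal/mol. Estimating each member by the median of all the others gives a mean absolute error of 3.2 kcal/mol, and 31% of the members come out within two kcal/mol. For this reaction the estimate, the median of the other members, is 21.8 kcal/mol. This reaction's barrier from the calculation itself is 24.4 kcal/mol. Of the card's barriers eight in ten fill a range, and this one lies inside it. The estimate missed by 2.6 kcal/mol, too low; that is smaller than the card's mean error of 3.2 kcal/mol. At the saddle point, C1-C2 spans 2.26 Å to 2.40 Å over the card's middle eight tenths, is estimated at 2.32 Å and calculated at 2.31 Å; O6-C9 spans 1.99 Å to 2.11 Å over the card's middle eight tenths, is estimated at 2.05 Å and calculated at 2.05 Å.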